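Notes to self on `CC(C)(C)O/[CH:5]=[CH:6]/[O:8][CH2:7]/[CH:4]=[CH:2]\C>>CC(C)(C)O[C@@H:5]([C@@H:2](C)[CH:4]=[CH2:7])[CH:6]=[O:8]`. Start with what sits where. C5 carries the tert-butoxy group and is double-bonded to C6. C6 is joined to the ether oxygen O8, and O8 to the methylene carbon C7. C7 leads to C4, and C4 is double-bonded to C2, which bears a methyl group, cis across the alkene as drawn. In the product `[CH2:7]=[CH:4][C@H:2](C)[C@@H:5]([CH:6]=[O:8])OC(C)(C)C` C5-C2 is a new bond and O8-C7 is lost. C6-O8 rises to a double bond, giving the aldehyde, and C7-C4 rises to a double bond, giving the vinyl end. C5-C6 drops to a single bond, and C4-C2 drops to a single bond. The reacting atoms form a ring of six atoms at the transition state, a chair.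

Before any energy, the blind reasoning. The forecaster reasoned that the alkoxy group on C5 would push electron density into the enol ether end and should bring the barrier under that of an unsubstituted parent. It thought that the cis methyl group would end up pseudoaxial in the chair and should give part of that gain back. For the reaction energy, the forecaster expected the new carbonyl group to supply the driving force. It reasoned that the doubly oxygenated alkene of the reactant and the change to a monosubstituted alkene would trim the release.

Convention for what comes next: barriers are counted from the reactant at its lowest located minimum; unless something else is named they are given in electronic energy, in the gas phase, at ωB97M-V/def2-TZVP//B3LYP-D3(BJ)/def2-SVP. For this saddle point the calculation gives a barrier of 28.2 kcal/mol in electronic energy above the reactant at its lowest located minimum at ωB97M-V/def2-TZVP//B3LYP-D3(BJ)/def2-SVP in the gas phase. On the height of the climb, the blind forecast of 25.0 kcal/mol for the barrier in electronic energy above the reactant at its lowest located minimum at ωB97M-V/def2-TZVP//B3LYP-D3(BJ)/def2-SVP in the gas phase lies 3.2 kcal/mol under the calculated value. The energy balance of the step is a reaction energy in electronic energy between the separate, relaxed molecules of the two sides at ωB97M-V/def2-TZVP//B3LYP-D3(BJ)/def2-SVP in the gas phase that comes to -19.2 kcal/mol. The blind forecast of -16.0 kcal/mol for the reaction energy in electronic energy between the separate, relaxed molecules of the two sides at ωB97M-V/def2-TZVP//B3LYP-D3(BJ)/def2-SVP in the gas phase lies 3.2 kcal/mol over the calculated value.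

Now the same geometries at the other levels. Side by side, the barrier in electronic energy above the reactant at its lowest located minimum in the gas phase, always with the saddle point and the minima on both sides as optimised at B3LYP-D3(BJ)/def2-SVP, comes to 21.0 kcal/mol at B3LYP-D3(BJ)/def2-SVP, 19.8 kcal/mol at B3LYP-D3(BJ)/6-31G(d), 29.1 kcal/mol at M06-2X/def2-TZVP, 24.0 kcal/mol at PBE0-D3(BJ)/def2-TZVP and 28.2 kcal/mol at ωB97M-V/def2-TZVP. Shifts against the geometry's own level, one at a time. Set against B3LYP-D3(BJ)/def2-SVP, B3LYP-D3(BJ)/6-31G(d)//B3LYP-D3(BJ)/def2-SVP lowers the barrier, counted from the reactant at its lowest located minimum, by 1.2 kcal/mol, both in electronic energy in the gas phase. Set against B3LYP-D3(BJ)/def2-SVP, PBE0-D3(BJ)/def2-TZVP//B3LYP-D3(BJ)/def2-SVP raises the barrier, counted from the reactant at its lowest located minimum, by 3.0 kcal/mol, both in electronic energy in the gas phase. Set against B3LYP-D3(BJ)/def2-SVP, M06-2X/def2-TZVP//B3LYP-D3(BJ)/def2-SVP raises the barrier, counted from the reactant at its lowest located minimum, by 8.1 kcal/mol, both in electronic energy in the gas phase.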